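`C[C:9]#[N+:7][O-:4].C1CC1[C:8]#[CH:5]`

Notes to self: one saddle point, several levels.

The ring to keep in view is the one the reacting atoms form at the saddle point, five atoms: C9, N7, O4, C5, C8. The reaction as drawn: `C[C:9]#[N+:7][O-:4].C1CC1[C:8]#[CH:5]>>C[c:9]1[n:7][o:4][cH:5][c:8]1C1CC1`. As drawn, from left to right, this step is a 1,3-dipolar cycloaddition of a nitrile oxide to an alkyne. Reading the structures: in `C[C:9]#[N+:7][O-:4]`, C9 carries the methyl group and is triply bonded to N7, which bears the formal plus charge, while O4 bears the formal minus charge. In `[CH:5]#[C:8]C1CC1`, C8 carries the cyclopropyl ring and is triply bonded to C5, the end carbon with its hydrogen. Two new bonds form, C9-C8 and O4-C5. The product `C[c:9]1[n:7][o:4][cH:5][c:8]1C1CC1` holds C9, N7, O4, C5 and C8 in one ring, with the methyl group on C9 and the cyclopropyl ring on C8.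

Where do the geometries come from? The saddle point and the minima on both sides were optimised at B3LYP-D3(BJ)/def2-SVP, and every other level in these notes is a single point on those geometries. What is open: how high is the barrier at the geometry's own level, in which direction and by how much does each other level shift it, and how much energy lies between the two sides? The level is B3LYP-D3(BJ)/def2-SVP in the gas phase, the energies are given in electronic energy and a barrier is counted from the separated molecules, unless something else is named.

Shifts before barriers, so I keep the reference level in mind. First a change of basis set alone: going from B3LYP-D3(BJ)/def2-SVP to B3LYP-D3(BJ)/6-31G(d)//B3LYP-D3(BJ)/def2-SVP, in electronic energy in the gas phase, lowers the barrier, counted from the separated molecules, by 1.6 kcal/mol. Next, a switch of functional and basis set at once: going from B3LYP-D3(BJ)/def2-SVP to M06-2X/def2-TZVP//B3LYP-D3(BJ)/def2-SVP, in electronic energy in the gas phase, raises the barrier, counted from the separated molecules, by 7.0 kcal/mol. Another switch of that kind: going from B3LYP-D3(BJ)/def2-SVP to PBE0-D3(BJ)/def2-TZVP//B3LYP-D3(BJ)/def2-SVP, in electronic energy in the gas phase, raises the barrier, counted from the separated molecules, by 2.0 kcal/mol. A third one: going from B3LYP-D3(BJ)/def2-SVP to ωB97M-V/def2-TZVP//B3LYP-D3(BJ)/def2-SVP, in electronic energy in the gas phase, raises the barrier, counted from the separated molecules, by 3.9 kcal/mol. The final level in my list brings a basis set of its own as well: going from B3LYP-D3(BJ)/def2-SVP to ωB97X-D/6-311+G(d,p)//B3LYP-D3(BJ)/def2-SVP, in electronic energy in the gas phase, raises the barrier, counted from the separated molecules, by 4.6 kcal/mol.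

For the height of the saddle point itself, in the same order and with the geometry's own level in front, on the geometries optimised at B3LYP-D3(BJ)/def2-SVP, the saddle point's and those of the minima on both sides, the barrier in electronic energy above the separated molecules in the gas phase comes to 12.9 kcal/mol at B3LYP-D3(BJ)/def2-SVP, 11.3 kcal/mol at B3LYP-D3(BJ)/6-31G(d), 19.9 kcal/mol at M06-2X/def2-TZVP, 14.9 kcal/mol at PBE0-D3(BJ)/def2-TZVP, 16.8 kcal/mol at ωB97M-V/def2-TZVP and 17.5 kcal/mol at ωB97X-D/6-311+G(d,p).

Now the two ends of the path, the separate reactants and `Cc1nocc1C1CC1`. For the whole step the calculation puts a reaction energy of -78.9 kcal/mol at B3LYP-D3(BJ)/def2-SVP in the gas phase, in electronic energy, between the separate, relaxed molecules of the two sides. With the change of basis set alone, the figure is a reaction energy of -82.9 kcal/mol at B3LYP-D3(BJ)/6-31G(d)//B3LYP-D3(BJ)/def2-SVP in the gas phase, in electronic energy, between the separate, relaxed molecules of the two sides. The next level in the list brings a reaction energy of -77.1 kcal/mol at M06-2X/def2-TZVP//B3LYP-D3(BJ)/def2-SVP in the gas phase, in electronic energy, between the separate, relaxed molecules of the two sides. After that comes a reaction energy of -82.7 kcal/mol at PBE0-D3(BJ)/def2-TZVP//B3LYP-D3(BJ)/def2-SVP in the gas phase, in electronic energy, between the separate, relaxed molecules of the two sides. Then there is a reaction energy of -82.0 kcal/mol at ωB97M-V/def2-TZVP//B3LYP-D3(BJ)/def2-SVP in the gas phase, in electronic energy, between the separate, relaxed molecules of the two sides. The list ends on a reaction energy of -80.0 kcal/mol at ωB97X-D/6-311+G(d,p)//B3LYP-D3(BJ)/def2-SVP in the gas phase, in electronic energy, between the separate, relaxed molecules of the two sides.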